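`C1CCC(/[CH:2]=[CH:9]\[CH2:5][O:8][C:6]#[N:7])C1>>C1CCC([C@@H:2]([N:7]=[C:6]=[O:8])[CH:9]=[CH2:5])C1` is the cyclopentyl member, and `CC(C)(C)O/[CH:2]=[CH:9]\[CH2:5][O:8][C:6]#[N:7]>>CC(C)(C)O[C@H:2]([CH:9]=[CH2:5])[N:7]=[C:6]=[O:8]` is the tert-butoxy member. One class holds both reactions shown: taken from left to right as drawn, either one is a [3,3]-sigmatropic rearrangement of an allylic cyanate or thiocyanate to an isocyanate or isothiocyanate.

Both members run on the same six labelled atoms: the carbon chain C2, C9, C5 and the unit O8, C6, N7. On the left-hand side of each reaction stands an open-chain cyanate: C2 and C9 share a double bond, C5 is a methylene carbon between C9 and O8, and O8 carries C6, which is triple-bonded to N7. On the right-hand side of each stands an isocyanate with a terminal vinyl group, in which C5 is the methylene end of the alkene. In both reactions, N7-C2 forms and O8-C5 breaks. C9-C2 drops to a single bond, and C5-C9 rises to a double bond. C6-O8 rises to a double bond, and N7-C6, triple on the left, is double on the right. The one changed group is the substituent on C2: a cyclopentyl ring joined through a ring carbon in the cyclopentyl member, and a tert-butoxy group joined through its oxygen in the tert-butoxy member. That group sits directly on C2, an atom whose bonds change, on both sides of each reaction. On the left-hand side C2 is an alkene carbon; on the right-hand side it is a saturated carbon bonded to N7, C9, a hydrogen and the group.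

The same structures, those optimised at B3LYP-D3(BJ)/def2-SVP, are used at both levels; a difference of 1.0 kcal/mol or less is too close to call; above that, the lower reaction energy is the more negative or less positive one; only the level changes; the reaction energies stay electronic and in the gas phase; for both members the reaction energy is taken between the reactant and the product, each at its lowest located minimum, right-hand side less left-hand side.

At M06-2X/def2-TZVP the cyclopentyl member shows a reaction energy of -25.9 kcal/mol, the tert-butoxy member one of -21.2 kcal/mol; the two differ by 4.7 kcal/mol, with the cyclopentyl member the lower.

At ωB97M-V/def2-TZVP, -27.0 kcal/mol is computed as the reaction energy of the cyclopentyl member, -22.8 kcal/mol as that of the tert-butoxy member: the cyclopentyl member is lower in reaction energy by 4.2 kcal/mol.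

The difference, the tert-butoxy member's reaction energy less the cyclopentyl member's, is itself a reaction energy: that of a formal exchange, the tert-butoxy member's reaction run forwards and the cyclopentyl member's run backwards.

The shifts from M06-2X/def2-TZVP to ωB97M-V/def2-TZVP are -1.1 kcal/mol (the cyclopentyl member) and -1.6 kcal/mol (the tert-butoxy member); the difference was +4.7 kcal/mol and becomes +4.2 kcal/mol: a change of 0.5 kcal/mol.

From 148 reactions of this class 206 pairs were formed and counted: a reaction energy shifts by 1.7 kcal/mol in the median, a difference by 0.4 kcal/mol (sizes only); eight in ten differences change by 0.7 kcal/mol at most; ranking is possible at M06-2X/def2-TZVP for 148 pairs: at ωB97M-V/def2-TZVP the ranking comes out the same in 142, opposite in none, too close to call in 6; this pair was itself counted.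

If the pair is a new one of this class, the difference at M06-2X/def2-TZVP is kept as the estimate at ωB97M-V/def2-TZVP, with 0.7 kcal/mol either way covering eight cases out of ten; the lower member stays the lower in 142 of 148 pairs that can be ranked; for a single reaction energy the median shift is 1.7 kcal/mol, two times the difference's 0.4 kcal/mol or more; what is measured is the change of level, not the error of either level.

This pair: a change of 0.5 kcal/mol in the difference, within the 0.7 kcal/mol that covers eight pairs in ten; the cyclopentyl member stays the lower member, at M06-2X/def2-TZVP and at ωB97M-V/def2-TZVP.

How often such an estimate holds was counted on some computed cases of the class; for further cases it may hold less often.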